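`[H]/N=[C:3]([C:8](C)=[C:1](C)N)\[C:9](N)=N/[H]`

Look at the bonds that have to be made and broken: C9-C1 forms and C3-C9 breaks. Here is the whole step with its labels, `[H]/N=[C:3]([C:8](C)=[C:1](C)N)\[C:9](N)=N/[H]>>[H]/N=[C:9](/N)[C@:1](C)(N)[C:8](C)=[C:3]=N`. What is it, read off the drawing? The amidine carbon C9, which carries an amino group and an imine nitrogen, leaves C3 and is attached to C1 in the product.

Now look at what lies between the two sites. C3 is bonded to C8, and C8 is bonded to C1, so C9, C3, C8 and C1 make up a ring of four reacting atoms at the saddle point. In the reactant C3 is an imine carbon, C8 carries a methyl group, and C1 carries a methyl group and an amino group. The drawing also changes along this chain. C3-C8 rises to a double bond. C8-C1 drops to a single bond. In the product C1 has four single bonds, and C3 sits between two double bonds, one to C8 and one to nitrogen.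

So you have three questions. How long are the two bonds to C9 at the saddle point? How much of its change has each one made? And what has become of the chain underneath?

Take the distances and you find that C3-C9 at the transition state, 1.97 Å, is shorter than C9-C1, 2.18 Å. For the next question you need a convention: bond orders are Wiberg bond orders in the IAO basis and charges are IAO charges, at B3LYP-D3(BJ)/def2-SVP on the data set's geometries. On the new bond, C9-C1 has made 35% of its change in bond order at the transition state. On the old bond, C3-C9 has made 54% of its change in bond order. As an average, the two forming and breaking bonds have made 45% of their change in bond order on average, and the calculation's verdict is that the transition state is central.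

What about the chain? The calculation gives C3-C8 with a bond order of 1.57 at the transition state and C8-C1 with a bond order of 1.03.

Now you can ask about energy, and again a convention comes before any value: unless something else is named, an energy here is an electronic energy at B3LYP-D3/TZVP in the gas phase, and a barrier is counted from the reactant as the data set optimised it on its own. The RGD1 data set gives the energies, at B3LYP-D3/TZVP; ours, on the set's geometries, are the bond orders and charges, at B3LYP-D3(BJ)/def2-SVP; the set assigned the saddle point to this reaction with a trained classifier, and it reports no path followed from it at a DFT level. How high is the climb? The calculation gives a 76.7 kcal/mol barrier in electronic energy at B3LYP-D3/TZVP in the gas phase (above the reactant as the data set optimised it on its own). How do the two sides compare? The calculation gives a reaction energy of 16.2 kcal/mol in electronic energy at B3LYP-D3/TZVP in the gas phase (between the molecules of the two sides, each as the data set optimised it on its own). And the way back? For that the calculation gives a reverse barrier of 60.6 kcal/mol in electronic energy at B3LYP-D3/TZVP in the gas phase (above the product as the data set optimised it on its own).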